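What can be trusted here before any calculation? The drawing: `CC(C)(C)/[C:7]([CH3:8])=[CH:9]/[CH:4]=[O:1]>>CC(C)(C)[C:7](=[CH2:8])/[CH:9]=[CH:4]\[OH:1]`. C7 carries a tert-butyl group and the methyl carbon C8. On the left its double bond runs to C9, and C9 is joined to the aldehyde carbon C4, which holds the carbonyl oxygen O1. The tert-butyl group thus stands next to C8, the carbon that gives up H8. Hydrogen H8 is bonded to C8 on the left and to O1 on the right.

What has to happen to get from one side to the other? The H8-O1 bond forms and the H8-C8 bond breaks. C8-C7 rises to a double bond, and so does C9-C4. C7-C9 drops to a single bond, and so does C4-O1.

As drawn, from left to right, this step is a [1,5] sigmatropic shift of hydrogen from a methyl group, cis to the carbonyl group, to the oxygen of an enone or enal, giving a dienol.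

What has to be known before a barrier for this step can be quoted? To begin with, where the structures came from. The saddle point and the minima on both sides were optimised at B3LYP-D3(BJ)/def2-SVP, and every other level here is a single point on those structures. That leaves questions open. How far does the barrier differ when the level is another one, and in which direction? How high does it stand at each level?

To fix the terms, the level is B3LYP-D3(BJ)/def2-SVP in the gas phase and the energies are given in electronic energy, unless something else is named; a barrier is counted from the reactant at its lowest located minimum.

Take the level where only the basis set is another one: set against B3LYP-D3(BJ)/def2-SVP, B3LYP-D3(BJ)/6-31G(d)//B3LYP-D3(BJ)/def2-SVP raises the barrier, counted from the reactant at its lowest located minimum, by 3.5 kcal/mol, both in electronic energy in the gas phase. Now the level where functional and basis set are both other ones: set against B3LYP-D3(BJ)/def2-SVP, M06-2X/6-311+G(d,p)//B3LYP-D3(BJ)/def2-SVP raises the barrier, counted from the reactant at its lowest located minimum, by 2.3 kcal/mol, both in electronic energy in the gas phase.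

A shift is a difference, and a difference leaves the height open. A sceptic asks for the barriers themselves, in the same order of levels. In the calculation, keeping the structures of the saddle point and of the minima on both sides as B3LYP-D3(BJ)/def2-SVP gave them, the barrier in electronic energy above the reactant at its lowest located minimum in the gas phase is 27.3 kcal/mol at B3LYP-D3(BJ)/def2-SVP, 30.8 kcal/mol at B3LYP-D3(BJ)/6-31G(d) and 29.6 kcal/mol at M06-2X/6-311+G(d,p).

What about the two ends of the step? How do reactant and product stand to each other at these three levels?

The computed answer begins with a reaction energy of 10.2 kcal/mol in electronic energy between the reactant and the product, each at its lowest located minimum at B3LYP-D3(BJ)/def2-SVP in the gas phase. Next comes a reaction energy of 14.2 kcal/mol in electronic energy between the reactant and the product, each at its lowest located minimum at B3LYP-D3(BJ)/6-31G(d)//B3LYP-D3(BJ)/def2-SVP in the gas phase. The third figure is a reaction energy of 7.3 kcal/mol in electronic energy between the reactant and the product, each at its lowest located minimum at M06-2X/6-311+G(d,p)//B3LYP-D3(BJ)/def2-SVP in the gas phase.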